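Two ring openings, the fluoro member and then the methyl member: `C[C:4]1=[C:7](C)[C@@H:6](F)[C:3]1=O>>C[C:4](/[C:7](C)=[CH:6]/F)=[C:3]=O` and `C[C:4]1=[C:7](C)[C@@H:6](C)[C:3]1=O>>C[C:4](/[C:7](C)=[CH:6]/C)=[C:3]=O`.

Read from left to right, both reactions drawn here are of one class: each is an electrocyclic ring opening of a cyclobutenone to a vinylketene.

One group separates the two: the fluoro member has a fluorine on C6 where the methyl member has a methyl group. Each starting material is a four-membered ring ketone with a double bond in the ring. C3 is the carbonyl carbon, C4 and C7 are the alkene carbons, each with a methyl group, and C6 carries one hydrogen besides the changed group. To open the ring, C3-C6 breaks, and no new bond forms. The changed group sits directly on C6, an atom of the bond that breaks. C3-C4 rises to a double bond, C7-C6 rises to a double bond, and C4-C7 drops to a single bond. The products are open-chain vinylketenes: C3 now has double bonds to oxygen and to C4, and C6 is the end of a carbon-carbon double bond, still holding its hydrogen and its fluorine or methyl group.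

A gap is called only where it is larger than 1.0 kcal/mol; all barriers here are electronic energies in the gas phase; the zero of both barriers is the reactant at its lowest located minimum; no structure is optimised anew for either level: the geometries are those of B3LYP-D3(BJ)/def2-SVP.

At M06-2X/def2-TZVP the barrier is 28.2 kcal/mol for the fluoro member and 30.0 kcal/mol for the methyl member, a gap of 1.8 kcal/mol with the fluoro member as the lower.

The fluoro member's barrier stands at 29.0 kcal/mol and the methyl member's at 31.0 kcal/mol at ωB97M-V/def2-TZVP; the gap is 2.0 kcal/mol, and the lower barrier is the fluoro member's.

From M06-2X/def2-TZVP to ωB97M-V/def2-TZVP the fluoro member's barrier moves by +0.8 kcal/mol and the methyl member's by +1.0 kcal/mol: the gap (the methyl member's barrier less the fluoro member's) goes from +1.8 kcal/mol to +2.0 kcal/mol and so moves by 0.2 kcal/mol.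

With 350 pairs of 307 reactions of this class counted, the median size of a barrier's move is 0.8 kcal/mol, that of a gap's move 0.2 kcal/mol; 0.4 kcal/mol or less is the move of eight gaps in ten; taken over the 223 pairs whose gap is called at M06-2X/def2-TZVP: the same order at ωB97M-V/def2-TZVP in 205, the other order in none, too close to call in 18; this pair is one of those counted.

When a further pair of the class is taken up, carry the gap over from M06-2X/def2-TZVP to ωB97M-V/def2-TZVP unchanged and allow 0.4 kcal/mol, which covers eight cases of ten; a single barrier is another matter: its median move, 0.8 kcal/mol, is at least twice the gap's, 0.2 kcal/mol; these numbers are on the change of level alone, not on how true either level is.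

Here the gap moves by 0.2 kcal/mol, which is within the allowance of 0.4 kcal/mol; the pair's order holds: the fluoro member has the lower barrier at M06-2X/def2-TZVP and at ωB97M-V/def2-TZVP.

How often such an estimate holds was counted on some computed cases of the class; for further cases it may hold less often.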